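`COC(=O)[c:3]1c(=O)o[cH:7][cH:9][cH:6]1.c1cc([CH:5]=[CH2:8])co1`

The bonds to make are C3-C8 and C7-C5, and I want the structures in front of me: `COC(=O)[c:3]1c(=O)o[cH:7][cH:9][cH:6]1.c1cc([CH:5]=[CH2:8])co1>>COC(=O)[C@:3]12C(=O)O[C@H:7]([CH:9]=[CH:6]1)[C@@H:5](c1ccoc1)[CH2:8]2`. The step drawn here, read from left to right, is a Diels-Alder reaction of a 2-pyrone with an alkene.

I take the pyrone, `COC(=O)[c:3]1[cH:6][cH:9][cH:7]oc1=O`. Its ring has six atoms. I walk round it: C3, the carbonyl carbon, the ring oxygen, C7, C9, C6, and back to C3. C3 carries the ester group. C7 is bonded to the ring oxygen and carries a hydrogen. C6 and C9 each carry a hydrogen too.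

Now the alkene, `[CH2:8]=[CH:5]c1ccoc1`. C5 carries the furan ring. C8 is the methylene end. So C8 goes onto C3 and C5 goes onto C7. Two bonds form, and no atom leaves.

I book the drawn bonds next. C8-C5 drops to a single bond. C3-C6 drops to a single bond. C9-C7 drops to a single bond. C6-C9 rises to a double bond. That puts C3 and C7 at the bridgeheads. One bridge is C6 and C9, another is C8 and C5, and another is the carbonyl carbon with the ring oxygen.

Two conventions before I go on. The bond orders are of Wiberg's kind, in the IAO basis. Unless something else is named, an energy here is an electronic energy at B3LYP-D3(BJ)/def2-SVP in the gas phase, and a barrier is counted from the complex of the two partners.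

I start at the reactant end of the path. I look at the gap between C3 and C8, then at the gap between C7 and C5. At 1% of the stretch of the path in which the bonds change the electronic energy at B3LYP-D3(BJ)/def2-SVP in the gas phase is 12.3 kcal/mol above the complex of the two partners, with C3-C8 at 2.64 Å (bond order 0.05), C7-C5 at 2.71 Å (0.05).

Where does the transition state lie? The transition state lies at 50% of the stretch of the path in which the bonds change.

How high is the saddle point? The calculation gives a 26.0 kcal/mol barrier in electronic energy above the complex of the two partners at B3LYP-D3(BJ)/def2-SVP in the gas phase. Beside it stands a 27.8 kcal/mol barrier in electronic energy above the complex of the two partners at ωB97M-V/def2-TZVP//B3LYP-D3(BJ)/def2-SVP in the gas phase.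

Do C3-C8 and C7-C5 change together, or does one go ahead of the other? Along the path C3-C8 and C7-C5 change together. Along the path the bonds change in one stage.

I stay with C3-C8 and C7-C5 and move on along the path. At 74% of the stretch of the path in which the bonds change the electronic energy at B3LYP-D3(BJ)/def2-SVP in the gas phase is 15.7 kcal/mol above the complex of the two partners, with C3-C8 at 1.92 Å (bond order 0.73), C7-C5 at 1.90 Å (0.73).

The point at 74% of that stretch is not the path's end: its energy stands 28.2 kcal/mol above the minimum at the product end of the path. The step has a reaction energy in electronic energy between the minima at the two ends of the path at B3LYP-D3(BJ)/def2-SVP in the gas phase that comes to -12.5 kcal/mol. With the geometries unchanged, a better level, ωB97M-V/def2-TZVP, gives this step a reaction energy of -21.3 kcal/mol.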